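`CC(C)(C)/[N:1]=[N+:8](/C)[O-:6].[CH2:4]=[CH2:7]`

Five atoms make up the ring in which the bonds change at the saddle point: N1, N8, O6, C7 and C4. In the starting material `C/[N+:8]([O-:6])=[N:1]/C(C)(C)C`, N1 carries the tert-butyl group and N8 carries the methyl group. O6 is the oxygen on N8, with a formal positive charge on N8 and a formal negative charge on O6. The partner is ethene, `[CH2:4]=[CH2:7]`, and C4 and C7 are its two carbons. Reading the drawing as I read any scheme, N1-C4 forms and O6-C7 forms, and these two new bonds close the ring of `C[N:8]1[O:6][CH2:7][CH2:4][N:1]1C(C)(C)C`. In the same step, N1-N8 drops to a single bond and C4-C7 drops to a single bond.

The saddle point and the minima on both sides were optimised at B3LYP-D3(BJ)/def2-SVP in gas phase. Every other level here is a single point on those geometries. When I see a barrier for a step like this in a paper, I look for the level beside it, and here I have two questions. What does going to another level do to the barrier? And how high is the barrier at each level? Unless something else is named, an energy here is an electronic energy at B3LYP-D3(BJ)/def2-SVP in the gas phase, and a barrier is counted from the separated molecules.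

Two further levels come in, one at a time. Set against B3LYP-D3(BJ)/def2-SVP, B3LYP/6-31G(d)//B3LYP-D3(BJ)/def2-SVP raises the barrier, counted from the separated molecules, by 7.1 kcal/mol, both in electronic energy in the gas phase. Then the other one: set against B3LYP-D3(BJ)/def2-SVP, M06-2X/6-311+G(d,p)//B3LYP-D3(BJ)/def2-SVP raises the barrier, counted from the separated molecules, by 3.5 kcal/mol, both in electronic energy in the gas phase.

Now the heights themselves, beginning with the level of the optimisation. To reach the saddle point, the two molecules have to pay a barrier of 22.5 kcal/mol in electronic energy above the separated molecules at B3LYP-D3(BJ)/def2-SVP in the gas phase. The first single point puts the step at a barrier of 29.6 kcal/mol in electronic energy above the separated molecules at B3LYP/6-31G(d)//B3LYP-D3(BJ)/def2-SVP in the gas phase. The second single point gives a barrier of 26.0 kcal/mol in electronic energy above the separated molecules at M06-2X/6-311+G(d,p)//B3LYP-D3(BJ)/def2-SVP in the gas phase.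

What about the other end of the step, the closed ring set against the two starting molecules? For the ring product, the calculation gives a reaction energy of -16.9 kcal/mol in electronic energy between the separate, relaxed molecules of the two sides at B3LYP-D3(BJ)/def2-SVP in the gas phase. The first single point comes to a reaction energy of -11.2 kcal/mol in electronic energy between the separate, relaxed molecules of the two sides at B3LYP/6-31G(d)//B3LYP-D3(BJ)/def2-SVP in the gas phase. The second single point comes to a reaction energy of -21.6 kcal/mol in electronic energy between the separate, relaxed molecules of the two sides at M06-2X/6-311+G(d,p)//B3LYP-D3(BJ)/def2-SVP in the gas phase.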